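Which bonds have to break, and which are new, in this step: `C[C:5]1=[C:7](Cl)[C:1](=O)[C:4](=[O:6])[N:2]1C>>C/[C:5]([C:7](Cl)=[C:1]=O)=[N:2]\C.[C-:4]#[O+:6]`?

Two bonds have to break, N2-C4 and C4-C1, and both of them belong to C4. As drawn, from left to right, this step is a loss of carbon monoxide from a pyrrole-2,3-dione to an imidoylketene.

Start on the left, with a single molecule, a five-membered ring of one nitrogen and four carbons. C4 carries O6 as a carbonyl group, and C1 carries a carbonyl oxygen of its own, so C4-C1 joins two carbonyl carbons. N2 bears a methyl group, C5 bears another, and C7 bears the chlorine. C5 and C7 share the double bond of the ring.

The right side has two molecules. One is carbon monoxide, made of C4 and O6. C4-O6, a double bond on the left, is drawn here as a triple bond, with a formal negative charge on C4 and a formal positive charge on O6. The other is an open chain, the imidoylketene. No two atoms are newly joined in it; the new bonds are double bonds between atoms that were already neighbours. N2-C5 rises to a double bond, which makes N2 an imine nitrogen. C7-C5 drops to a single bond. C1-C7 rises to a double bond, and C1 is now the central carbon of the ketene unit, double-bonded to C7 and to its oxygen.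

Everything here is at B3LYP-D3(BJ)/def2-SVP in the gas phase, the geometries and harmonic frequencies too; the class is one in which one molecule becomes two; both reaction energies are differences between the separate, relaxed molecules of the two sides, product side less reactant side. In electronic energy the reaction energy is 47.3 kcal/mol, with zero-point energy 42.5 kcal/mol: this step's correction comes to -4.8 kcal/mol. Every vibration keeps some energy even at absolute zero, its zero-point energy; where one molecule splits, some of its vibrations turn into translation and rotation of the two parts, which takes from the product side's zero-point energy. Across all classes, over 8,144 computed steps in which one molecule becomes two (none larger than 24 non-hydrogen atoms), around a median of -3.8 kcal/mol, four in five of the corrections lie from -5.0 kcal/mol to -2.4 kcal/mol; for any such step of a class not counted here: take 3.8 kcal/mol off its electronic reaction energy; margin 1.4 kcal/mol. In this one class 226 steps are counted: median correction -4.8 kcal/mol, four fifths of them between -5.1 kcal/mol and -4.6 kcal/mol; this step's own correction lies inside that range. Knowing the class sharpens the estimate: take 4.8 kcal/mol off the electronic reaction energy of a further step to reach the one with zero-point energy, margin 0.3 kcal/mol (how far that range reaches from its median); what the margin covers is the correction's spread, not the error of a reaction energy. For this step the coarser estimate is 43.5 kcal/mol, the computed value 42.5 kcal/mol: 1.0 kcal/mol away, inside the coarser rule's margin of 1.4 kcal/mol. With the class's median, 47.3 kcal/mol less 4.8 kcal/mol, the estimate for this step, 42.5 kcal/mol, meets the computed value to the tenth; on this step the class's rule is the closer of the two. B3LYP-D3(BJ)/def2-SVP puts this step's electronic reaction energy too high: on the same geometries ωB97M-V/def2-TZVP gives +37.7 kcal/mol.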